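`c1ccc([C:5]#[N+:2][N-:8][CH:9]=[CH2:6])nc1`

A pyridine ring sits on C5 and a vinyl group sits on N8 in the step `c1ccc([C:5]#[N+:2][N-:8][CH:9]=[CH2:6])nc1>>c1ccc([C:5]2=[N:2][N:8]=[CH:9][CH2:6]2)nc1`. As drawn, from left to right, this step is a 1,5-electrocyclisation of an N-vinyl nitrile imine.

What does the reactant hold at its reacting atoms? Five atoms run in sequence: C5, N2, N8, C9, C6. C5 bears no hydrogen and carries the pyridine ring through the ring carbon next to the pyridine nitrogen. C5 is triple-bonded to N2. N2 carries the formal positive charge and N8 the formal negative charge. N8 is bonded to N2 and to C9. C9 bears one hydrogen and is double-bonded to C6, the methylene end of the vinyl group, which bears two hydrogens.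

Which atoms become newly joined? C5 and C6 stand at the two ends of the sequence. C5-C6 is the one bond that forms, and it closes a ring. No bond breaks as drawn.

What happens to the bonds that are already there? C9-C6 drops to a single bond. N8-C9 rises to a double bond. C5-N2 is drawn triple in the reactant and double in the product. No bond of the pyridine ring changes as drawn.

What is new in the product? `[CH:9]1=[N:8][N:2]=[C:5](c2ccccn2)[CH2:6]1` has a five-membered ring with its two nitrogens side by side, and it carries no formal charges. C6 is now a ring methylene between C5 and C9, and the pyridine ring hangs from the ring at C5.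

Counted from the reactant at its lowest located minimum: electronic energies, gas phase, geometries from B3LYP-D3(BJ)/def2-SVP throughout. This step's barrier is 18.8 kcal/mol at M06-2X/def2-TZVP and 14.2 kcal/mol at ωB97M-V/def2-TZVP: it moves by -4.6 kcal/mol. The class's own record, 52 steps computed alike: a median move of -4.8 kcal/mol, eight of ten from -5.1 kcal/mol to -3.7 kcal/mol: this step lies inside that span. For a next step of this class computed alike: add the class's median to the barrier at M06-2X/def2-TZVP and allow for 1.1 kcal/mol: in eight of ten or more of these steps the sum lay that near the barrier at ωB97M-V/def2-TZVP. On this step itself 18.8 kcal/mol with the median added gives 14.0 kcal/mol, 0.2 kcal/mol from the 14.2 kcal/mol at ωB97M-V/def2-TZVP: within that allowance; taken as it is, the barrier at M06-2X/def2-TZVP misses that at ωB97M-V/def2-TZVP by 4.6 kcal/mol; this step is one of the 52 steps counted.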